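`C[C:3]#[N+:9][C-:4](c1ccncc1)[CH:10]=[C:8](C)[CH3:1]`

The bonds to be made and broken are H1-C3 and H1-C1, as you can read from the drawing: `C[C:3]#[N+:9][C-:4](c1ccncc1)[CH:10]=[C:8](C)[CH3:1]>>C/[CH:3]=[N:9]/[C:4](c1ccncc1)=[CH:10]\[C:8](C)=[CH2:1]`. The step drawn here, read from left to right, is a [1,6] shift of hydrogen from a methyl group, cis to the dipole on the far carbon of the vinyl group, to the nitrile carbon of a C-vinyl nitrile ylide, giving a 2-azatriene. What do you have on the left? C3 carries a methyl group and a triple bond to nitrogen; that nitrogen, N9, bears the formal positive charge and is joined to C4, which bears the formal negative charge. C4 also holds a pyridine ring, bonded through the carbon opposite the ring nitrogen, and C10, a carbon with one hydrogen. C10 is double-bonded to C8, and C8 holds two methyl groups, one of them with C1 as its carbon. Where does H1 go? It passes from C1 to C3. What happens in the carbon chain? C1-C8 rises to a double bond, leaving C1 as a methylene end, C8-C10 drops to a single bond, and C10-C4 rises to a double bond. At the other end, the carbon-nitrogen triple bond is drawn as a double bond, and C3 now holds the former H1, its methyl group and that double bond. The product carries no formal charges. No structure was relaxed in a solvent model: each such model acts on the gas-phase geometries as they are; all barriers rest on electronic energies from B3LYP-D3(BJ)/def2-SVP; each barrier stands above the reactant at its lowest located minimum. For this step a barrier of 11.2 kcal/mol in the gas phase stands beside one of 11.6 kcal/mol in a conductor-like polarizable continuum model of toluene; the shift with the change of medium is +0.4 kcal/mol. Among the steps counted for the class, 166 in all, the barrier shifts by a median of +0.6 kcal/mol, in eight of ten steps by +0.4 kcal/mol to +0.8 kcal/mol; this step belongs to those counted and lies at the lower edge of that span. As for a further step of this class, its barrier in the gas phase plus 0.6 kcal/mol stands for the one in the conductor-like model of toluene, in most cases within 0.2 kcal/mol, the span's greatest distance from the median; the margin speaks of the shift alone and leaves open whether the continuum model is right. This step's barrier by the rule is 11.2 kcal/mol plus 0.6 kcal/mol, which is 11.8 kcal/mol; the calculation in the conductor-like model of toluene gives 11.6 kcal/mol; the two lie 0.2 kcal/mol apart, inside the margin; with nothing added the gap would be 0.4 kcal/mol.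

How often such an estimate holds was counted on some computed cases of the class; for further cases it may hold less often.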